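Two bonds have to be made in `C[C:3]#[N+:2][S-:9].CC(=O)O[C:8]1=[CH:1]CCC1>>CC(=O)O[C@@:8]12CCC[C@@H:1]1[S:9][N:2]=[C:3]2C`, C3-C8 and S9-C1, and no bond has to break outright: C3-N2 and C8-C1 stay in place, each with one pi bond gone. As drawn, from left to right, this step is a 1,3-dipolar cycloaddition of a nitrile sulfide to an alkene.

What are you looking at on the left? The nitrile sulfide is a chain of three reacting atoms. C3 carries a methyl group and is triple-bonded to N2, and N2 is bonded to the terminal S9. As drawn, N2 bears the formal positive charge and S9 the formal negative charge, so C3 and S9 are the two ends of the chain, with N2 between them.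

And the alkene? It is a five-membered carbon ring with one double bond, C8-C1. C8 carries the oxygen of an acetate group, C1 carries one hydrogen, and the other three ring atoms are methylene groups.

Which end of the chain goes to which alkene carbon? As drawn, C3 joins C8, the carbon with the acetate group, and S9 joins C1, the carbon with the hydrogen. C8-C1 drops to a single bond. C3-N2 is drawn as a double bond in the product, and S9 stays bonded to N2.

What is new on the right? You now have a second five-membered ring, made of C8, C1, S9, N2 and C3, fused to the carbon ring along C8-C1, and the formal charges are gone. C8 bears the acetate oxygen and C3, C1 bears its hydrogen and S9, and C3 bears its methyl group.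

Electronic energies in the gas phase, barriers from the separated molecules; both levels on geometries from B3LYP-D3(BJ)/def2-SVP. Between M06-2X/def2-TZVP and ωB97M-V/def2-TZVP this step's barrier moves by -1.9 kcal/mol: from 13.8 kcal/mol to 11.9 kcal/mol. Of its class 453 steps are computed alike: for them that move has a median of -1.4 kcal/mol, and eight of ten lie between -2.0 kcal/mol and -0.9 kcal/mol: this step lies inside that span. In eight of ten or more of these steps the class's median, added to the barrier at M06-2X/def2-TZVP, gave the barrier at ωB97M-V/def2-TZVP to within 0.6 kcal/mol: on a next step of the class computed alike allow for that much. Tried on this step: 12.4 kcal/mol expected, 11.9 kcal/mol found at ωB97M-V/def2-TZVP: off by 0.5 kcal/mol, inside the allowance.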